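`C1([C@]2([C@H](/C=C/C=C/CCC)C=C[C@@H](OC(=O)C)[C@@H]2OC(C)=O)C([C:1](O1)=[CH2:4])=O)=O.[C:6](F)(F)F`

The bonds at stake are C4-C6 and C4-C1, in the step `C1([C@]2([C@H](/C=C/C=C/CCC)C=C[C@@H](OC(=O)C)[C@@H]2OC(C)=O)C([C:1](O1)=[CH2:4])=O)=O.[C:6](F)(F)F>>C(/C=C/CCC)=C\[C@H]1[C@]2(C(O[C:1](C2=O)[CH2:4][C:6](F)(F)F)=O)[C@H]([C@@H](C=C1)OC(=O)C)OC(C)=O`. C4-C6 forms, C4-C1 drops to a single bond, and the drawing shows no bond breaking. The step is an attack of a carbon radical on the methylene end of an alkene that bears a carbonyl group.

The groups around these atoms can be read from the structures. The substrate holds a five-membered ring with one ring oxygen and two carbonyl carbons. C1 is a member of that ring, bonded to the ring oxygen and to a ketone carbonyl carbon, while C4 is a methylene carbon carrying two hydrogens. C6 bears three fluorines and, as drawn, the unpaired electron, which appears on C1 in the product. The substrate has three other carbon-carbon double bonds, and they are drawn unchanged on both sides.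

Two questions about geometry are open. How far apart are C4 and C6 in the transition state, and how far has C4-C1 moved from its length in the alkene? The reference for the drawn double bond is C4-C1 measuring 1.32 Å at the reactant end of the path. The optimised saddle structure has C4-C6 of length 2.57 Å at the saddle and C4-C1 measuring 1.33 Å at the saddle point. The counterparts in the adduct radical are C4-C6 measuring 1.52 Å at the product end of the path and C4-C1 measuring 1.48 Å at the product end of the path.

What remains is energy: how high does the barrier lie, and where does the step finish? For these two quantities, barriers start from the complex of the two partners, in gas-phase electronic energy. OrbMol v2 (a neural network potential) produced geometries and energies. The addition of C6 to C4 has a 1.3 kcal/mol barrier. The balance of the step is a reaction energy that comes to -48.3 kcal/mol between the two end minima. The start is one located arrangement of the partners, in one conformer, which need not be the lowest. The potential imitates ωB97M-V in def2-TZVPD.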